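`NC(=O)[c:10]1[cH:3]cc[c:5]([O:4][CH2:9][CH:2]=[CH2:6])[cH:11]1`

Two bonds carry this step: C11-C6 forms and O4-C9 breaks. In the reactant `NC(=O)[c:10]1[cH:3]cc[c:5]([O:4][CH2:9][CH:2]=[CH2:6])[cH:11]1` the oxygen O4 joins the ring carbon C5 to the allyl chain C9, C2, C6, and C11 is the ring carbon between C5 and C10, the atom that bears the amide group. In the product `NC(=O)[C:10]1=[CH:3]C=C[C:5](=[O:4])[C@H:11]1[CH2:6][CH:2]=[CH2:9]` the allyl chain hangs on C11 through C6. C5-O4 rises to a double bond, and so does C9-C2, while C2-C6 drops to a single bond. C11 becomes a saturated stereocentre, and the six-membered carbon ring of the product is drawn as a dienone. At the saddle point, six of the labelled atoms, C11, C5, O4, C9, C2 and C6, form a ring in a boat shape, and the changing bond C3-C10 lies outside it. The saddle point and the minima on both sides were optimised at B3LYP-D3(BJ)/def2-SVP; each further level is a single point on those geometries. How high is the barrier at the geometry's own level, and what does each further level make of it? A convention comes before any energy: unless something else is named, an energy here is an electronic energy at B3LYP-D3(BJ)/def2-SVP in the gas phase, and a barrier is counted from the reactant at its lowest located minimum. For the climb to the saddle point the calculation finds a 35.7 kcal/mol barrier in electronic energy above the reactant at its lowest located minimum at B3LYP-D3(BJ)/def2-SVP in the gas phase. The product side is reached with a reaction energy of 10.5 kcal/mol in electronic energy between the separate, relaxed molecules of the two sides at B3LYP-D3(BJ)/def2-SVP in the gas phase. The other basis set paired with this method comes next, and there the single points yield a 34.1 kcal/mol barrier in electronic energy above the reactant at its lowest located minimum at B3LYP-D3(BJ)/def2-TZVP//B3LYP-D3(BJ)/def2-SVP in the gas phase. As for the shift, set against B3LYP-D3(BJ)/def2-SVP, B3LYP-D3(BJ)/def2-TZVP//B3LYP-D3(BJ)/def2-SVP lowers the barrier, counted from the reactant at its lowest located minimum, by 1.6 kcal/mol, both in electronic energy in the gas phase. The next two levels share another method, and the first of them has a 44.4 kcal/mol barrier in electronic energy above the reactant at its lowest located minimum at M06-2X/6-31G(d)//B3LYP-D3(BJ)/def2-SVP in the gas phase. Set against B3LYP-D3(BJ)/def2-SVP, M06-2X/6-31G(d)//B3LYP-D3(BJ)/def2-SVP raises the barrier, counted from the reactant at its lowest located minimum, by 8.7 kcal/mol, both in electronic energy in the gas phase. Its partner level returns a 42.5 kcal/mol barrier in electronic energy above the reactant at its lowest located minimum at M06-2X/6-311+G(d,p)//B3LYP-D3(BJ)/def2-SVP in the gas phase. Set against B3LYP-D3(BJ)/def2-SVP, M06-2X/6-311+G(d,p)//B3LYP-D3(BJ)/def2-SVP raises the barrier, counted from the reactant at its lowest located minimum, by 6.8 kcal/mol, both in electronic energy in the gas phase. For the remaining level, set against B3LYP-D3(BJ)/def2-SVP, ωB97X-D/def2-SVP//B3LYP-D3(BJ)/def2-SVP raises the barrier, counted from the reactant at its lowest located minimum, by 8.3 kcal/mol, both in electronic energy in the gas phase.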